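`C[C:6](C)=[C:5]=O.C[C:2]#[C:9]c1ccco1`

The bonds to make and unmake here carry the labels C6-C2, C5-C9, C6-C5 and C9-C2, read off `C[C:6](C)=[C:5]=O.C[C:2]#[C:9]c1ccco1>>C[C:6]1(C)[C:5](=O)[C:9](c2ccco2)=[C:2]1C`. The step drawn here, read from left to right, is a [2+2] cycloaddition of a ketene with an alkyne to a cyclobutenone. The left molecule, `C[C:6](C)=[C:5]=O`, is dimethylketene: C6 carries two methyl groups and no hydrogen and is double-bonded to C5, and C5 is double-bonded to the oxygen and has no other neighbour. The right molecule, `C[C:2]#[C:9]c1ccco1`, is an internal alkyne: C2 and C9 share the triple bond, C2 carries a methyl group, and C9 carries a furan ring, attached through the ring carbon next to the ring oxygen. Neither alkyne carbon has a hydrogen. Two bonds form, C6-C2 and C5-C9. Each ketene carbon goes to a different alkyne carbon: the one with the two methyl groups meets the methyl-bearing end, and the one with the oxygen meets the furan-bearing end. No bond breaks outright in the drawing. C6-C5 drops to a single bond, and C9-C2 drops to a double bond. The carbon-oxygen double bond on C5, the furan ring and the methyl groups are drawn unchanged on both sides. New in `C[C:6]1(C)[C:5](=O)[C:9](c2ccco2)=[C:2]1C` is a four-membered carbon ring, running C6, C5, C9, C2, with its double bond between C9 and C2. C5 is now a ring carbonyl carbon, and C6 now has four carbon neighbours. The geometries come from B3LYP-D3(BJ)/def2-SVP; the barriers, electronic energies in the gas phase, count from the separated molecules. +6.1 kcal/mol: by so much this step's barrier moves from B3LYP-D3(BJ)/def2-SVP, 19.1 kcal/mol, to ωB97M-V/def2-TZVP, 25.2 kcal/mol. In its class, 51 steps computed alike, the same change comes to +6.7 kcal/mol in the median and to between +5.7 kcal/mol and +7.8 kcal/mol in eight of ten: this step lies inside that span. A next step of this class computed alike: its barrier at B3LYP-D3(BJ)/def2-SVP plus the class's median, give or take 1.1 kcal/mol, is what to expect at ωB97M-V/def2-TZVP: it held in eight of ten or more of these steps. For this step the sum is 25.8 kcal/mol and the barrier at ωB97M-V/def2-TZVP 25.2 kcal/mol: 0.6 kcal/mol apart, within the allowance; with nothing added the two barriers lie 6.1 kcal/mol apart; this step is one of the 51 steps counted.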